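`C/[C:6](=[N:7]\C=O)[NH2:2].[CH4:3]`

On C6 of `C/[C:6](=[N:7]\C=O)[NH2:2]` stand a methyl group and the amino group of N2, and a double bond joins C6 to N7. N7 carries a formyl group. C6 has three neighbours; N7 has two and bears no hydrogen. N2 carries two hydrogens. The other molecule, `[CH4:3]`, is methane: C3 bears H3 and three further hydrogens. Drawn whole, the step is `C/[C:6](=[N:7]\C=O)[NH2:2].[CH4:3]>>C[C:6]([NH:7]C=O)([NH2:2])[CH3:3]`.

The steps classed with this one are steps that start from two molecules, taken from a public data set and computed anew; they share one pattern of bonds with it: a carbon-carbon bond forms, a hydrogen-nitrogen bond forms, a carbon-hydrogen bond breaks and a carbon-nitrogen double bond becomes a single bond. Of a structure only the changing bonds, and which of them have an atom in common, decide on membership; 10 non-hydrogen atoms is the largest member's size.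

Which bonds change, and between which atoms? Methane gives up C3-H3, which breaks. Its carbon C3 bonds to C6, and C6-C3 is the new carbon-carbon bond. Its hydrogen H3 bonds to N7, and N7-H3 is a new bond too. C6-N7 drops to a single bond.

Which atoms make up the ring at the saddle point? C6, C3, H3 and N7 form a four-membered ring there, and N2 lies outside it.

What is new in the product? In `C[C:6]([CH3:3])([NH2:2])[NH:7]C=O`, C6 bears two methyl groups, N2 and N7, all through single bonds, and N7 now bears the former H3 beside its formyl group.

One level throughout, B3LYP-D3(BJ)/def2-SVP, gas phase, geometries and harmonic frequencies included; in this class two molecules meet at the saddle point; each barrier is taken from the separated molecules. Zero-point energy is what a molecule's vibrations keep at absolute zero; a barrier takes in its change from starting point to saddle point. With zero-point energy the barrier of this step reads 69.9 kcal/mol, in electronic energy 71.7 kcal/mol: they differ by the correction, -1.8 kcal/mol. -1.8 kcal/mol is the median correction over 75 of the class's steps, and -2.5 kcal/mol to -0.5 kcal/mol holds four in five of them; the step told here lies inside that range. For a further step of the class: its electronic barrier less 1.8 kcal/mol, margin 1.3 kcal/mol: enough in at least four of five counted steps. 71.7 kcal/mol less 1.8 kcal/mol leaves 69.9 kcal/mol; computed: 69.9 kcal/mol; the gap, 0.0 kcal/mol, lies inside the margin.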